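What changes in this chloride displacement if I replace the phenoxide with the isopropoxide?

Let us begin with the drawings. Here is the phenoxide reaction: `c1c(c(F)c(-c2[c:7](ncn2-c2ccc(Cl)cc2)[Cl:9])c(F)c1)F.c1c[c:5]([O-:1])ccc1>>c1(F)c(F)c(c(cc1)F)-c1n(cn[c:7]1[O:1][c:5]1ccccc1)-c1ccc(cc1)Cl.[Cl-:9]`. And here is the isopropoxide reaction: `c1c(Cl)ccc(c1)-n1c(-c2c(ccc(F)c2F)F)[c:7]([Cl:9])nc1.CC(C)[O-:1]>>c1(-n2c(-c3c(F)ccc(F)c3F)[c:7]([O:1]C(C)C)nc2)ccc(Cl)cc1.[Cl-:9]`. The substrate has a five-membered ring holding two nitrogens. In that ring C7 carries Cl9, and its two ring neighbours are a nitrogen and a carbon. That carbon bears a phenyl ring with three fluorines, and its other ring neighbour, a nitrogen, bears a phenyl ring with one chlorine. In both reactions C7-O1 forms and C7-Cl9 breaks. Each step is an attack of an anion on a halogen-bearing aromatic carbon.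

The partners differ in the group on O1, the negatively charged oxygen. In the phenoxide O1 sits on C5, a carbon of a benzene ring; in the isopropoxide O1 sits on a carbon with two methyl groups and one hydrogen. The substrate, with C7 and Cl9, is common to both.

That leaves some open questions. How high is each barrier? How long are the forming bond to O1 and the breaking bond to Cl9 at each transition state? What is each reaction energy?

Take the barriers now. Barriers count from the two partners' complex, in gas-phase electronic energy, if nothing else is said. The origin of geometries and energies is OrbMol v2 (a neural network potential). Going from the phenoxide member to the isopropoxide member lowers the barrier by 10.0 kcal/mol, from 31.8 kcal/mol to 21.8 kcal/mol. The path was followed from a single initial conformer.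

Now look at each transition state. The changed group sits on O1. The bond to look at next is C7-O1. In the optimised structures, C7-O1 at the transition state of the phenoxide member, 1.78 Å, is shorter than that bond at the transition state of the isopropoxide member, 2.19 Å. The other bond at C7 is the one to Cl9. In the same two structures, C7-Cl9 at the transition state of the phenoxide member, 1.77 Å, is longer than that bond at the transition state of the isopropoxide member, 1.72 Å.

There remains the product side, where O1 is bonded to C7 and Cl9 has left as chloride. Computed for the two members, the reaction energy between the path's two minima, the products staying together as one complex for the phenoxide member, -12.6 kcal/mol, is higher than that for the isopropoxide member, -41.3 kcal/mol. The potential imitates ωB97M-V/def2-TZVPD. One shift fitted to DFT on related steps lowered the energy of the saddle point by three tenths of a kcal/mol.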